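`[CH:1]#[N+:9][NH-:3].C/[CH:5]=[CH:8]\CO`

Two bonds have to be made here: C1-C5 forms and N3-C8 forms. Nothing is broken outright. The partners are `[CH:1]#[N+:9][NH-:3]` and `C/[CH:5]=[CH:8]\CO`, and what they give is `C[C@H:5]1[CH:1]=[N:9][NH:3][C@H:8]1CO`. C1 and N3 are the two ends of the three-atom chain, with N9 between them. C5 and C8 are the two alkene carbons; C5 carries the methyl group, C8 the hydroxymethyl group. C1-N9 drops to a double bond and C5-C8 drops to a single bond. The reacting atoms C1, N9, N3, C8 and C5 form a ring of five at the transition state, and the product contains a five-membered ring as drawn.

A drawing settles none of the things a sceptic wants to know. How long are the two new bonds at a given place on the path? Where does the transition state lie? Do the bonds change in one go or in separate episodes? How high is the climb?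

Two conventions have to be fixed, or the numbers mean nothing. On the bonds: by bond order is meant the Wiberg bond order in the IAO basis, by charge the IAO charge. On the energies: unless something else is named, an energy here is an electronic energy at B3LYP-D3(BJ)/def2-SVP in the gas phase, and a barrier is counted from the complex of the two partners.

What needs to be known on the reactant side of the path is the distance across each of the two gaps, together with the energy there. In the calculation, 25% into the stretch of the path in which the bonds change, the electronic energy at B3LYP-D3(BJ)/def2-SVP in the gas phase stands at 10.5 kcal/mol above the complex of the two partners; C1-C5 is 2.26 Å long (bond order 0.24), N3-C8 is 2.63 Å long (0.16).

Is that already the top? The location has to be given, and here the transition state comes at 30% of the stretch of the path in which the bonds change. How does that place rank against the bond changes as a whole? The answer is that judged by how far the bond changes have come, the transition state is early.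

The next thing to look at is the pair of gaps on the product side of the saddle point, and where the energy stands by then. The computed path shows that 51% into the stretch of the path in which the bonds change, the electronic energy at B3LYP-D3(BJ)/def2-SVP in the gas phase stands at 3.9 kcal/mol above the complex of the two partners; C1-C5 is 1.87 Å long (bond order 0.66), N3-C8 is 2.40 Å long (0.44).

One point says how things stand at one place only. For each new bond a sceptic asks for its own mark on the path. For the carbon-carbon contact, C1-C5 reaches half of its change at 41% of the stretch of the path in which the bonds change. For the nitrogen-carbon contact, N3-C8 reaches half of its change at 55% of that stretch.

Is there a pause anywhere, a second episode of bond change? On that question, along the path the bonds change in one stage.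

What remains is the height of the climb, and how it depends on the method that supplies it. The path's own geometry level gives a 10.8 kcal/mol barrier in electronic energy above the complex of the two partners at B3LYP-D3(BJ)/def2-SVP in the gas phase. A second functional on the same geometries yields a 13.4 kcal/mol barrier in electronic energy above the complex of the two partners at ωB97M-V/def2-TZVP//B3LYP-D3(BJ)/def2-SVP in the gas phase.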